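The forecaster had the drawn structures, the list of bonds that change, the level, the medium and the question; it had no number of the calculation. The drawing before it was `c1c(ccc(-c2nc(sc2[C@:5]([NH2+:2]CCC)([O-:1])OCC(F)(F)F)SC(C)C)c1)Cl.c1cc[nH:7][c:4](=[O:8])c1>>c1(ccc(cc1)Cl)-c1c(sc(SC(C)C)n1)[C@@:5](OCC(F)(F)F)([OH:1])[NH:2]CCC.c1[n:7][c:4](ccc1)[OH:8]`. In kind, the step is a proton relay via 2-pyridone which converts a zwitterionic tetrahedral adduct into the neutral form. In the substrate, N2 bears H2 and a positive charge, O1 bears a negative charge, and both are bonded to C5, which also carries the trifluoroethoxy group and the thiazole ring. The pyridone bears H7 on N7 and O8 on C4. In the products, O1 bears the former H7 and O8 bears the former H2. Two bonds form, O1-H7 and H2-O8, and two break, N2-H2 and N7-H7. The drawing gives neither the height of the barrier nor any length at the saddle point.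

The forecaster reasoned that a charge-separated adduct would lie high in energy in this medium, and it argued that collapsing the separation should release a great deal of energy. The forecaster judged that O1 would remain a strong base next to a strong acid. It expected a concerted, asynchronous and very early transition state. Zero-point loss in the two stretching modes should lower the barrier further. The forecaster reasoned that the pull of the oxyanion on H7 should be the strongest driving force, so H7 should move first. N7-H7 should therefore be clearly stretched. The forecaster thought that negative charge developing on the pyridone unit would then draw H2 towards O8. The ammonium proton should be less advanced, and N2-H2 should be only modestly stretched.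

The neural network potential OrbMol v2 gave the geometries and energies. Barriers start from the reactant-side minimum, as gas-phase free energy (low modes after Grimme, 1 atm and 298 K), save where noted; at the start of the path the molecules form one complex. The balance of the step is a -0.3 kcal/mol reaction energy between the minima at either end, where the products lie together as one complex. At this level and between these minima, the step releases less energy than the forecaster expected. The calculation returns a barrier that comes to 3.4 kcal/mol. The blind forecast of 3.0 kcal/mol for the barrier came out 0.4 kcal/mol too low. The path was followed from one initial conformer.

Now the two bonds that form. H2-O8 at the saddle point, 1.13 Å, is shorter than O1-H7, 1.34 Å. The products have O1-H7 measuring 1.00 Å in the path's last minimum and H2-O8 measuring 0.99 Å in the path's last minimum. GFN2-xTB yielded the Wiberg bond orders. The saddle point carries an O1-H7 bond order of 0.29 in the transition structure and an H2-O8 bond order of 0.54. On the nitrogen side of the same structure stand an N2-H2 bond order of 0.32 and an N7-H7 bond order of 0.59. Two carbon-oxygen bonds belong to this structure as well, with a C5-O1 bond order of 1.16 and an O8-C4 bond order of 1.29.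

For the pyridone, the computation shows N7-H7 of length 1.04 Å at the path's start and N7-H7 measuring 1.16 Å in the transition state. The guess of 1.25 Å for N7-H7 was 0.09 Å too long. On the ammonium side, the substrate has N2-H2 measuring 1.05 Å at the reactant end of the path. N2-H2 in the transition state, 1.39 Å, is longer than N7-H7, 1.16 Å. The blind forecast of 1.13 Å for N2-H2 at the transition state proved 0.26 Å too short. The guess that H7 would move first did not hold, as the transfer of H2 is further advanced at the saddle point. The potential approximates ωB97M-V in def2-TZVPD. To agree with DFT on similar steps, the energy of the saddle point was lowered by three tenths of a kcal/mol.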